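The forecaster could see the two drawn structures and the list of bonds that change, and it could see no number from the calculation: no energy, no length, no charge. The step as drawn is `C[C:6](C)=[O+:5]/[C:3](O)=[C:7](/[O-:8])[CH3:1]>>C[C:6](C)([O:5][C:3](O)=[C:7]=[O:8])[CH3:1]`.

Read the left side atom by atom. C6 carries two methyl groups and a double bond to O5, and O5 bears the formal positive charge. O5 is joined to C3, which carries a hydroxyl group and a double bond to C7. C7 carries the methyl carbon C1 and also O8, which bears the formal negative charge. On the right side C1 sits on C6, so that carbon now has three methyl groups and a single bond to O5. C7 now stands between double bonds to C3 and O8, and the drawn product carries no formal charges. So C6-C1 forms and C1-C7 breaks. C6-O5 drops to a single bond, and C7-O8 rises to a double bond.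

The forecaster thought of this as an alkyl transfer from C7 to C6. It reasoned that O8 would push electron density toward C7 and loosen C1-C7. It thought the two methyls and O5 would ease the positive charge and leave C6 a good but not fierce acceptor. A methyl should bridge two carbons poorly because it has a single bonding lobe to turn sideways. The price should be paid in partly breaking a strong carbon-carbon single bond before the new one is formed. The forecaster concluded that this cost would set the height of the barrier. At the top it pictured C1 partly bonded to both carbons. The forecaster expected the methyl to stay closer to C7 than to C6. The two partial bonds were expected to be of nearly equal extent. The forecaster judged that the transition state would be central.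

Now the computed path. The path has a single stage.

Take the bond that must break. The optimised structures have C1-C7 at 1.51 Å at the reactant end of the path and C1-C7 at 1.99 Å at the transition state. The forecast of 2.05 Å for C1-C7 was 0.06 Å too long, which counts as a hit.

On to the new bond. Here the optimised structures have C6-C1 at 1.53 Å at the product end of the path and C6-C1 at 2.10 Å at the transition state. The forecast of 2.20 Å for C6-C1 was 0.10 Å too long, which counts as a hit.

What does it cost to get over the top? What follows is electronic energy at M06-2X/def2-TZVP on geometries from B3LYP-D3(BJ)/def2-SVP in the gas phase wherever nothing else is named, with each barrier counted from the minimum at the reactant end of the path. On the geometries optimised at B3LYP-D3(BJ)/def2-SVP, the saddle point's and those of the minima on both sides, the barrier in electronic energy above the minimum at the reactant end of the path in the gas phase comes to 44.6 kcal/mol at B3LYP-D3(BJ)/def2-SVP, 37.1 kcal/mol at ωB97M-V/def2-TZVP and 39.8 kcal/mol at M06-2X/def2-TZVP. The blind forecast of 35.0 kcal/mol for the barrier in electronic energy above the minimum at the reactant end of the path at M06-2X/def2-TZVP//B3LYP-D3(BJ)/def2-SVP in the gas phase was 4.8 kcal/mol too low.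

That leaves the look of the top of the path, and the terms come first: by bond order is meant the Wiberg bond order in the IAO basis, by charge the IAO charge, at B3LYP-D3(BJ)/def2-SVP. The migrating carbon C1 carries -0.42 e on C1 at the reactant end of the path and -0.48 e on C1 at the transition state. Its new partner C6 has 0.18 e on C6 at the reactant end of the path and 0.26 e on C6 at the transition state. Its old partner C7 has 0.25 e on C7 at the reactant end of the path and 0.27 e on C7 at the transition state.

For the bonds themselves, the saddle point shows a C6-C1 bond order of 0.44 and a C1-C7 bond order of 0.46. Around them in the same structure stand a C7-O8 bond order of 1.83, a C3-C7 bond order of 1.39 and a C6-O5 bond order of 1.12. Measured against the two ends of the path, C6-C1 stands at 44% of its change in bond order, and C1-C7 stands at 55% of its change in bond order. On average the two forming and breaking bonds stand at 49% of their change in bond order. The blind forecast that the transition state would be central holds: the saddle point is central.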